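`COC[C@:1]1([Cl:8])[N:6]=[N:5]1`

Which bonds have to be made and broken: C1-N6, C1-N5, N6-N5? Read them off the reaction as drawn: `COC[C@:1]1([Cl:8])[N:6]=[N:5]1>>COC[C:1][Cl:8].[N:6]#[N:5]`. As drawn, from left to right, this step is a loss of dinitrogen from a diazirine to a carbene.

Take the reactant, `COC[C:1]1([Cl:8])[N:6]=[N:5]1`, piece by piece. What is the ring? You have a three-membered ring of C1, N5 and N6. Each nitrogen carries a single bond to C1 and a double bond to the other nitrogen, and neither nitrogen bears any other atom. What else sits on C1? Two groups: the chlorine Cl8 and a methoxymethyl group. The methylene carbon of that group is bonded to C1 and to the oxygen, and the oxygen carries the methyl group. So C1 has four bonds, two inside the ring and two outside it. Is a formal charge drawn anywhere? No atom carries one.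

Now the changes. C1-N6 breaks and C1-N5 breaks in the same step, so the ring opens and C1 is parted from both nitrogens. N6-N5 rises to a triple bond. Is any bond made between atoms that were apart in the reactant? None is drawn. Cl8 is joined to C1 by a single bond on both sides of the arrow, and the methoxymethyl group is drawn the same on both sides. Two molecules stand on the right: `[N:6]#[N:5]`, with N6 and N5 bearing nothing but each other, and `COC[C:1][Cl:8]`, in which C1 bears two substituents, Cl8 and the methoxymethyl group.

Barriers from the reactant at its lowest located minimum, in electronic energy, in the gas phase, on geometries optimised at B3LYP-D3(BJ)/def2-SVP. From B3LYP-D3(BJ)/def2-SVP to ωB97M-V/def2-TZVP this step's barrier goes from 33.3 kcal/mol to 33.6 kcal/mol: by +0.3 kcal/mol. Among the 53 steps of its class computed alike the median move is +1.5 kcal/mol; between -0.2 kcal/mol and +2.6 kcal/mol lie eight of ten: this step lies inside that span. What to allow for on a next step of this class computed alike: 1.7 kcal/mol around the barrier at B3LYP-D3(BJ)/def2-SVP with the class's median added, as in eight of ten or more of these steps. On this step itself 33.3 kcal/mol with the median added gives 34.8 kcal/mol, 1.2 kcal/mol from the 33.6 kcal/mol at ωB97M-V/def2-TZVP: within that allowance; without the median added the miss is 0.3 kcal/mol; this step is one of the 53 steps counted.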